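`CC[C@@H](C)CSC[C:1](C(F)(F)F)=[O:2].[FeH2:7]<-1<-2(<-[C-]#[O+])<-[P:5](CC[NH:4]2CC[P]1(C(C)C)C(C)C)(C(C)C)C(C)C>>CC[C@@H](C)CSC[C@@H:1](C(F)(F)F)[O-:2].[FeH+:7]<-1<-2(<-[P](C(C)C)(C(C)C)CC[NH:4]1CC[P:5]2(C(C)C)C(C)C)<-[C-]#[O+]`

Start at the branched alkyl end of the first molecule, which carries a stereocentre: the chain runs through a thioether sulfur and a methylene group to the carbonyl carbon C1, which is bonded to O2 and a trifluoromethyl group. The second molecule holds the metal. The ligands on Fe7 at the start include carbon monoxide and an amine pincer with two diisopropylphosphino arms. Fe7 also carries the hydrides H7a and H7b, and the pincer nitrogen N4 carries H4. In the drawing an arrow marks a bond for which the ligand gives both electrons. The two molecules form one complex at the start. What happens here is the shift of a hydride from a pincer complex of iron to a carbonyl group, as far as the ion pair. By the drawing, C1-H7a forms while Fe7-H7a breaks. The origin of both energies and geometries is a neural network potential named OrbMol v2. All three points were computed with paired spins, as a singlet.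

The forecaster had the structures, the type of step, the method and a remark on the start, and no number. The forecaster reasoned that H7a sat opposite the other hydride H7b, a strong partner that weakened the Fe7-H7a bond and left H7a strongly hydridic. It judged that the electron-rich phosphine arms added to that push, and that only the single carbon monoxide withdrew density. It also reasoned that the acceptor was unusually electrophilic, as the trifluoromethyl group lowered the empty orbital at C1 and promised to stabilise the developing alkoxide on O2, while the thioether chain was mainly a spectator. H4 on N4 was taken to hydrogen-bond to O2 as charge built up, which pre-organised the encounter complex and offset much of the cost of separating charge in the gas phase. From all this the forecaster expected a low barrier, counted from the associated minimum, and an early saddle point, with the new bond from C1 to H7a still long and the bond Fe7-H7a only modestly stretched. The product was pictured as a tight ion pair, a cation with an open site held to the fluorinated alkoxide by the contact from N4-H4 to O2 and by electrostatic attraction. The new carbon-hydrogen bond and the well-stabilised alkoxide were weighed against charge separation with nothing around the ions, and on balance the forecaster settled on a mildly exothermic step.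

The calculation opens with the geometry of the saddle. C1-H7a reads 1.83 Å in the transition state, and Fe7-H7a is 1.65 Å at the saddle. The guess of 1.75 Å for C1-H7a at the transition state came out 0.08 Å too short, and on Fe7-H7a in the transition structure the forecaster said 1.62 Å, which is 0.03 Å too short. At the transition state O2···H4 measures 2.24 Å, and at the transition state N4-H4 reads 1.02 Å. O2-C1 is 1.22 Å at the saddle point. Fe7-H7b is 1.54 Å at the saddle, and Fe7-N4 is 2.08 Å at the transition state. At the transition state Fe7-P5 reads 2.22 Å. No bond lengths are given for the start and the end, as too few were checked. The drawing leaves it out, but at the end H7a is still held by Fe7 as well. H4 stays on N4, and at the end it holds O2 in an ion pair, and its own move was not followed.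

OrbMol v2 was fitted to ωB97M-V/def2-TZVPD; a small network taught at this level on similar steps corrected its electronic energies. Electronic energies hold no zero-point energy, while a hydrogen moves in this step. Counting starts at the starting form, in gas-phase electronic energy. The reactant form faces an activation barrier of 3.8 kcal/mol. The barrier counts from a single arrangement and conformer of the partners, and a lower one is not ruled out. For the barrier the guess came to 6.0 kcal/mol, 2.2 kcal/mol too high. The second minimum sits 9.3 kcal/mol below the first. The product form faces 13.1 kcal/mol for the reverse step. The guess for end minus start, -5.0 kcal/mol, proved 4.3 kcal/mol too high.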